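Let us walk through this case together, one atom at a time.

Start at the reactant end of the path, with the two molecules as they are drawn. The whole reaction is `C[CH:6]=[CH2:2].C=[N:1][N:4](C)C>>C=[N:1][CH2:2][CH:6](C)[N:4](C)C`. On the left you have `[CH2:2]=[CH:6]C`, a chain of three carbons. C6 and C2 share the double bond, C6 carries the methyl group, and C2 is the bare methylene end. Beside it you have `C=[N:1][N:4](C)C`. What do you see in this one? A methylene carbon joined by a double bond to N1, then a single bond from N1 to N4, and two methyl groups on N4.

Now read the right-hand side, `C=[N:1][CH2:2][CH:6](C)[N:4](C)C`, from one end to the other. The methylene carbon and its double bond to N1 stand there as they did on the left. N1 is joined to C2, C2 to C6, and C6 holds its methyl group and N4, which keeps its two methyl groups.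

What has to change, then? Follow N4: on the left it is bonded to N1, on the right to C6. Follow N1: on the left it holds N4, on the right it holds C2. So two bonds form, N4-C6 and N1-C2. One bond breaks, N4-N1. And C6-C2 drops to a single bond. The reacting atoms, N1, N4, C6 and C2, form a ring of four atoms at the transition state.

That leaves you three questions to carry along the path. Where does the transition state lie? How high is it? And do the bonds change together, or one after the other?

You need two conventions for the numbers. Energies are given in electronic energy at B3LYP-D3(BJ)/def2-SVP in the gas phase, unless something else is named, and a barrier is counted from the complex of the two partners. By bond order is meant the Wiberg bond order in the IAO basis.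

Take the distance from N4 to C6, the distance from N1 to C2 and the link between the two nitrogens, and look where they stand: 3% into the stretch of the path in which the bonds change, the electronic energy at B3LYP-D3(BJ)/def2-SVP in the gas phase stands at 26.3 kcal/mol above the complex of the two partners; N4-C6 is 2.27 Å long (bond order 0.07), N1-C2 is 2.66 Å long (0.01), N4-N1 is 1.39 Å long (1.06).

Now follow the same ring of atoms to the top of the climb. Where does that top come? The transition state comes at 57% of the stretch of the path in which the bonds change. Judged by how far the bond changes have come, the transition state is central.

And how high is it? The climb comes out as a barrier of 72.9 kcal/mol in electronic energy above the complex of the two partners at B3LYP-D3(BJ)/def2-SVP in the gas phase. Beside it stands a barrier of 74.2 kcal/mol in electronic energy above the complex of the two partners at ωB97M-V/def2-TZVP//B3LYP-D3(BJ)/def2-SVP in the gas phase.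

What about the sequence of the bonds? Along the path the bonds change in one stage. Within that stage, along the path N4-C6 changes before N1-C2, and along the path N4-N1 lags behind N4-C6.

One more look at the ring remains. Go on past the transition state and look at the same three bonds: 98% into the stretch of the path in which the bonds change, the electronic energy at B3LYP-D3(BJ)/def2-SVP in the gas phase stands at 14.5 kcal/mol above the complex of the two partners; N4-C6 is 1.45 Å long (bond order 0.97), N1-C2 is 1.57 Å long (0.98), N4-N1 is 2.07 Å long (0.12). At 98% of that stretch the path is not yet at its end: the energy there lies 38.8 kcal/mol above the minimum at the product end of the path. The step has a reaction energy in electronic energy between the minima at the two ends of the path at B3LYP-D3(BJ)/def2-SVP in the gas phase that comes to -24.3 kcal/mol.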